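`CS/C=[C:4](/[NH2+:1]c1ccc(Cl)cc1)[O-:2].[OH2:6]`

What is the barrier of the step drawn below, and how does its number depend on the starting point of the count, the level of theory and the medium?

C4 carries two heteroatoms: O2, with a formal negative charge, and N1, with a formal positive charge. N1 also bears a chlorophenyl ring and two protons, one of them H1. C4 is joined by a double bond to a carbon that carries a methylthio group. The second reactant is a water molecule, with O6 and H6 as its named atoms. The reaction as drawn is `CS/C=[C:4](/[NH2+:1]c1ccc(Cl)cc1)[O-:2].[OH2:6]>>CS/C=[C:4](/[NH:1]c1ccc(Cl)cc1)[OH:2].[OH2:6]`. The step drawn here, read from left to right, is a proton transfer step of an addition of a nitrogen nucleophile to a heterocumulene (the proton moves in the zwitterion over one relay molecule). H1-N1 and O6-H6 break, while H1-O6 and O2-H6 form. The water thus hands one proton to O2 and takes up another from N1, and a water molecule comes out again.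

What should such a step cost, and what should it release? The forecaster reasoned that the proton on N1 would be strongly acidic and that O2 would be a fairly strong base. It expected the passage of a proton from one site to the other to release energy. The forecaster argued that a dielectric continuum would damp this preference. It expected the neutral product to end clearly below the separated reactants all the same. For the barrier, the forecaster pictured both protons moving in one concerted motion along contacts formed beforehand. It reasoned that water would bind strongly to both charged ends, and that this binding would largely cancel the intrinsic barrier above the separated molecules.

The calculation now takes over. Energies are given in electronic energy at ωB97M-V/def2-TZVP//B3LYP-D3(BJ)/ma-def2-SVP (with p functions on hydrogen) in a conductor-like polarizable continuum model of water, unless something else is named, and a barrier is counted from the separated molecules; the geometries were optimised in that medium too. For this saddle point the calculation gives a barrier in electronic energy above the separated molecules at ωB97M-V/def2-TZVP//B3LYP-D3(BJ)/ma-def2-SVP (with p functions on hydrogen) in a conductor-like polarizable continuum model of water that comes to 4.4 kcal/mol. On the height of the saddle point, the blind forecast of 4.0 kcal/mol for the barrier in electronic energy above the separated molecules at ωB97M-V/def2-TZVP//B3LYP-D3(BJ)/ma-def2-SVP (with p functions on hydrogen) in a conductor-like polarizable continuum model of water was 0.4 kcal/mol too low, which counts as a hit.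

The complex of the two partners offers a second zero, and from it the same saddle point has a barrier in electronic energy above the complex of the two partners at ωB97M-V/def2-TZVP//B3LYP-D3(BJ)/ma-def2-SVP (with p functions on hydrogen) in a conductor-like polarizable continuum model of water that comes to 10.8 kcal/mol. The gap between the two zeros can also be stated at the level of the geometries. Counted from the complex of the two partners the barrier in electronic energy at B3LYP-D3(BJ)/ma-def2-SVP (with p functions on hydrogen) in a conductor-like polarizable continuum model of water is 6.5 kcal/mol higher than counted from the separated molecules. One caution: in a basis of this size each partner borrows the other's basis functions once the two are close, which lowers the complex and the transition state by a few kcal/mol against the separated molecules (basis-set superposition).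

Now the zero returns to the separated molecules and the geometries stay as they are, while the level of the energy changes. The barrier in electronic energy above the separated molecules in a conductor-like polarizable continuum model of water, always with the saddle point and the minima on both sides as optimised at B3LYP-D3(BJ)/ma-def2-SVP (with p functions on hydrogen), comes to 2.5 kcal/mol at B3LYP-D3(BJ)/ma-def2-SVP (with p functions on hydrogen), 3.9 kcal/mol at B3LYP-D3(BJ)/def2-TZVP, 5.9 kcal/mol at ωB97X-D/def2-TZVP and 4.4 kcal/mol at ωB97M-V/def2-TZVP.

The last thing varied is the medium, on those same geometries. Going from the gas phase to a conductor-like polarizable continuum model of dichloromethane at B3LYP-D3(BJ)/ma-def2-SVP (with p functions on hydrogen), both on the geometries optimised in a conductor-like polarizable continuum model of water, in electronic energy, raises the barrier, counted from the separated molecules, by 11.4 kcal/mol. Going from the gas phase to a conductor-like polarizable continuum model of acetonitrile at B3LYP-D3(BJ)/ma-def2-SVP (with p functions on hydrogen), both on the geometries optimised in a conductor-like polarizable continuum model of water, in electronic energy, raises the barrier, counted from the separated molecules, by 12.7 kcal/mol. Going from the gas phase to a conductor-like polarizable continuum model of water at B3LYP-D3(BJ)/ma-def2-SVP (with p functions on hydrogen), both on the geometries optimised in a conductor-like polarizable continuum model of water, in electronic energy, raises the barrier, counted from the separated molecules, by 13.0 kcal/mol.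

The path ends at `CS/C=C(\O)Nc1ccc(Cl)cc1` beside a water molecule. The step has a reaction energy of -8.8 kcal/mol in electronic energy between the minima at the two ends of the path at B3LYP-D3(BJ)/ma-def2-SVP (with p functions on hydrogen) in a conductor-like polarizable continuum model of water. It also has a reaction energy of -8.9 kcal/mol in electronic energy between the minima at the two ends of the path at ωB97M-V/def2-TZVP//B3LYP-D3(BJ)/ma-def2-SVP (with p functions on hydrogen) in a conductor-like polarizable continuum model of water. The step shows a reaction energy of -12.6 kcal/mol in electronic energy between the separate, relaxed molecules of the two sides at ωB97M-V/def2-TZVP//B3LYP-D3(BJ)/ma-def2-SVP (with p functions on hydrogen) in a conductor-like polarizable continuum model of water. The blind forecast of -14.0 kcal/mol for the reaction energy in electronic energy between the separate, relaxed molecules of the two sides at ωB97M-V/def2-TZVP//B3LYP-D3(BJ)/ma-def2-SVP (with p functions on hydrogen) in a conductor-like polarizable continuum model of water was 1.4 kcal/mol too low, which counts as a hit.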